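`c1c[c:4](C2CC2)[cH:5][cH:6][c:11]1[O:9][CH2:10][CH:7]=[CH2:2]`

This case starts from a benzene ring that carries two groups para to each other: an allyloxy group on C11 and a cyclopropyl group on C4. The carbon next to C11 on the reacting side is C6, which bears a hydrogen, and C5, also bearing a hydrogen, stands between C6 and C4. The oxygen O9 is bonded to the methylene carbon C10, C10 is bonded to the methine carbon C7, and a double bond joins C7 to the terminal methylene carbon C2. The reaction as drawn is `c1c[c:4](C2CC2)[cH:5][cH:6][c:11]1[O:9][CH2:10][CH:7]=[CH2:2]>>C1=C[C:4](C2CC2)=[CH:5][C@H:6]([CH2:2][CH:7]=[CH2:10])[C:11]1=[O:9]`.

Reading across the arrow, the chain has changed its point of attachment at both ends. C2, the free alkene terminus in the ether, is now bonded to the ring at C6, and C10, once bonded to oxygen, is now the alkene terminus. C6-C2 forms and O9-C10 breaks, so the allyl group passes from oxygen to the ortho carbon with its ends exchanged. C6 now holds both its hydrogen and the allyl group, which leaves it a saturated ring carbon and a stereocentre. The six-membered ring is therefore no longer a benzene ring: C11 is a ketone carbon, C5 and C4 share a double bond, and the two unlabelled ring carbons share another. The product is a cyclohexadienone with the cyclopropyl group on one of its ring double bonds. At the saddle point six of the reacting atoms, C6, C2, C7, C10, O9 and C11, make up a ring in a boat shape, and C6-C5 and C5-C4 lie outside that ring.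

No structure was relaxed in a solvent: each number there rests on single points at the gas-phase geometries and is set against the gas phase; energies are electronic, at B3LYP-D3(BJ)/def2-SVP, the barrier counted from the minimum at the reactant end of the path; 0.5 kcal/mol or less counts as about the same. For the passage from the ether to the cyclohexadienone, the calculation finds a barrier of 37.1 kcal/mol in the gas phase. Acetonitrile lowers the barrier by 2.1 kcal/mol in the conductor-like model and lowers it by 1.4 kcal/mol in SMD. O9 ends as the oxygen of a ketone, bonded to C11 alone. Toluene lowers the barrier by 1.1 kcal/mol in the conductor-like model and lowers it by 0.8 kcal/mol in SMD. The cyclopropyl group stays on C4 throughout, its three-membered ring unchanged as drawn. Acetonitrile leaves the barrier 1.0 kcal/mol below where toluene leaves it, both in the conductor-like model. The charges are IAO charges. The labelled atoms are the ring carbons C11, C6, C5 and C4, the oxygen O9 and the chain carbons C10, C7 and C2, and at them C6-C2 forms, O9-C10 breaks, C11-O9 rises to a double bond, C10-C7 rises to a double bond, C5-C4 rises to a double bond, C7-C2 drops to a single bond, C6-C11 drops to a single bond and C6-C5 drops to a single bond. At the transition state the labelled atoms bear 0.27 e more charge, signs aside, than at the reactant end of the path. Take 100 steps computed alike whose labelled atoms bear over 0.10 e more charge, signs aside, at the transition state: acetonitrile in the conductor-like model lowers the barrier in 64 of them, leaves it about the same in 20 and raises it in 16; this step is among the 64 with the lower barrier; in SMD acetonitrile lowers this step's barrier.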